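Question: for the step `C[C:4]#[CH:2].CCC[S:5][OH:7]>>CCC[S@:5]([C:4](C)=[CH2:2])=[O:7]`, how high is the barrier in the calculation, and what allowance belongs to a next step of its class?

Answer: C2-H7 and C4-S5 have to be made, and O7-H7 has to be broken. The step drawn here, read from left to right, is a syn addition of a sulfenic acid to an alkyne over five centres, giving the vinyl sulfoxide. The alkyne `[CH:2]#[C:4]C` is propyne: C2 is its terminal carbon and bears one hydrogen, and C4 bears a methyl group. The sulfenic acid `CCC[S:5][OH:7]` has a propyl chain on S5, and S5 is singly bonded to O7, which bears H7. The product `[CH2:2]=[C:4](C)[S@:5](=[O:7])CCC` has a methylene end at C2, which now bears the former H7 beside its original hydrogen. C2-C4 is a double bond there, C4 bears S5 beside its methyl group, and O7 is drawn doubly bonded to S5, the stereocentre of the sulfoxide.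

Counted from the separated molecules: electronic energies, gas phase, geometries from B3LYP-D3(BJ)/def2-SVP throughout. Between B3LYP-D3(BJ)/def2-SVP and ωB97M-V/def2-TZVP this step's barrier moves by +5.6 kcal/mol: from 8.4 kcal/mol to 14.0 kcal/mol. In its class, 338 steps computed alike, the same change comes to +6.1 kcal/mol in the median and to between +5.4 kcal/mol and +6.8 kcal/mol in eight of ten: this step lies inside that span. The ωB97M-V/def2-TZVP barrier of a next step computed alike is estimated from its B3LYP-D3(BJ)/def2-SVP barrier by adding the class's median, and 0.7 kcal/mol is the allowance: it held in eight of ten or more of these steps. This step's own barriers, 8.4 kcal/mol at B3LYP-D3(BJ)/def2-SVP and 14.0 kcal/mol at ωB97M-V/def2-TZVP, differ by 5.6 kcal/mol; the sum with the median, 14.5 kcal/mol, is 0.5 kcal/mol off, within the allowance. This step is one of the 338 steps counted.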